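I start with what is drawn. The reactant is `C[c:3]1[nH][c:9](=O)[o:2][c:6]1O`, a ring of five atoms. C9 carries an exocyclic oxygen and sits between the ring nitrogen and the ring oxygen O2. C3 carries a methyl group and is bonded to the same nitrogen. C6 carries a hydroxyl group and links C3 to O2. The product is `C[C@@:3]1([C:6](O)=[O:2])N[C:9]1=O`. Its ring has three atoms: C3, the nitrogen and C9. C6 now hangs outside that ring as a carboxylic acid carbon.

Now the bonds. C9-C3 forms. C9-O2 breaks. C6-O2 rises to a double bond, and C3-C6 drops to a single bond. The reacting atoms C9, O2, C6 and C3 make a ring of four atoms at the transition state. C9 moves from oxygen to carbon, across C6.

What would one expect from the structures alone? The forecaster reasoned that the reactant is delocalised through the nitrogen and both oxygens. It reasoned that the small lactam ring of the product would give that up. The forecaster thought that the new acid group would not make up for it. The step should therefore be strongly uphill, with a very high barrier. The forecaster inferred that the transition state should be late, with the small ring already largely closed. On sequence, the forecaster judged that the cleavage at oxygen would be the easier event, since it would start building the acid group. The ring closure was expected to come afterwards, on the descent. The forecaster pictured one continuous passage through one transition state.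

Now I walk the path. I need conventions. For the energies: unless something else is named, an energy here is an electronic energy at B3LYP-D3(BJ)/def2-SVP in the gas phase, and a barrier is counted from the minimum at the reactant end of the path. For the bonds: bond orders are Wiberg bond orders in the IAO basis.

I look at C9 and its two partners, O2 and C3, at a point on the way up. The calculation gives this much for it: 26% into the stretch of the path in which the bonds change, the electronic energy at B3LYP-D3(BJ)/def2-SVP in the gas phase stands at 44.2 kcal/mol above the minimum at the reactant end of the path; C9-C3 is 2.23 Å long (bond order 0.03), C9-O2 is 1.94 Å long (0.41).

Where is the top? By the calculation, the transition state comes at 43% of the stretch of the path in which the bonds change. Its height comes out as a 48.9 kcal/mol barrier in electronic energy above the minimum at the reactant end of the path at B3LYP-D3(BJ)/def2-SVP in the gas phase. Beside it, the second level gives a 49.2 kcal/mol barrier in electronic energy above the minimum at the reactant end of the path at ωB97M-V/def2-TZVP//B3LYP-D3(BJ)/def2-SVP in the gas phase. On the height: the blind forecast of 57.0 kcal/mol for the barrier in electronic energy above the minimum at the reactant end of the path at B3LYP-D3(BJ)/def2-SVP in the gas phase came out 8.1 kcal/mol too high. On the position: the blind forecast that the transition state would be late does not hold: judged by how far the bond changes have come, the transition state is central.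

Next I look past the top, again at C9 and its two partners. The calculation gives a point there: 75% into the stretch of the path in which the bonds change, the electronic energy at B3LYP-D3(BJ)/def2-SVP in the gas phase stands at 41.6 kcal/mol above the minimum at the reactant end of the path; C9-C3 is 1.87 Å long (bond order 0.50), C9-O2 is 2.51 Å long (0.05).

Which bond goes when? I take the midpoint of each change. By the calculation, C9-O2 reaches half of its change at 22% of the stretch of the path in which the bonds change. By the same measure, C9-C3 reaches half of its change at 70% of that stretch. On the sequence: the blind forecast that C9-O2 would change before C9-C3 along the path holds: along the path C9-O2 changes before C9-C3.

One question remains: how is the path shaped as a whole? On that, the forecast that the path would run in one stage holds: the path runs in one stage.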